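The first thought on seeing the structures goes to the group that moves: `C[C@:8]1([C:9](=O)C(F)(F)F)[CH:4]=[CH:1][CH:6]=[CH:2]1>>C[C:8]1=[CH:2][CH:6]=[CH:1][C@@H:4]1[C:9](=O)C(F)(F)F`. The step drawn here, read from left to right, is a [1,5]-sigmatropic shift of an acyl group around a cyclopentadiene ring. The five-membered ring is a cyclopentadiene on both sides of the arrow, and the drawing fixes what has to change. C8 bears the trifluoroacetyl group and the methyl group, and each of C4, C1, C6 and C2 carries one hydrogen. C9-C8 breaks and C9-C4 forms in the same step, so C4 becomes the saturated ring carbon. C4-C1 and C6-C2 drop to single bonds, while C8-C2 and C1-C6 rise to double bonds. The methyl group stays on C8, and C9 keeps its carbonyl oxygen and its trifluoromethyl group.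

The forecaster reasoned that an acyl group should migrate more readily than an alkyl group. To the forecaster the reason was a low-lying carbonyl antibonding orbital on the migrating carbon that could accept electron density from the diene in the bridging geometry. The forecaster expected the trifluoromethyl group to make the carbonyl more electron-poor and that interaction stronger. The barrier should then lie noticeably below that of a simple methyl or hydrogen shift. The forecaster pictured C9 bridging C8 and C4 almost symmetrically. It expected both partial bonds to be long and of similar length, since C9 should stay trigonal above the ring edge and the diene electrons should spread partly over all five ring carbons. The forecaster judged the step close to thermoneutral, with a methyl group on a double bond as a mild gain in the product. So small a driving force should place the transition state near the midpoint, and the forecaster concluded that it would be central.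

Three questions remain: how high the barrier stands, how long the two partial bonds are, and where on the path the transition state lies. What follows is free energy (harmonic, 1 M) at ωB97M-V/def2-TZVP on geometries from B3LYP-D3(BJ)/def2-SVP in the gas phase wherever nothing else is named, with each barrier counted from the minimum at the reactant end of the path. The calculation arrives at a barrier in free energy (harmonic, 1 M) above the minimum at the reactant end of the path at ωB97M-V/def2-TZVP//B3LYP-D3(BJ)/def2-SVP in the gas phase that comes to 23.7 kcal/mol. The blind forecast of 16.0 kcal/mol for the barrier in free energy (harmonic, 1 M) above the minimum at the reactant end of the path at ωB97M-V/def2-TZVP//B3LYP-D3(BJ)/def2-SVP in the gas phase came out 7.7 kcal/mol too low. Between reactant and product stands a reaction energy of -3.4 kcal/mol in free energy (harmonic, 1 M) between the minima at the two ends of the path at ωB97M-V/def2-TZVP//B3LYP-D3(BJ)/def2-SVP in the gas phase. The path has a single stage.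

The geometry comes next. The breaking bond starts with C9-C8 at 1.54 Å at the reactant end of the path, and the optimised saddle structure has C9-C8 at 1.80 Å at the transition state. The forecast of 2.10 Å for C9-C8 came out 0.30 Å too long. The product carries C9-C4 at 1.52 Å at the product end of the path, and the saddle structure has C9-C4 at 1.79 Å at the transition state. The forecast of 2.15 Å for C9-C4 came out 0.36 Å too long. C9-C4 at the transition state, 1.79 Å, and C9-C8, 1.80 Å, are about the same.

The electronic side of the step can now be read atom by atom. By bond order is meant the Wiberg bond order in the IAO basis, by charge the IAO charge, at B3LYP-D3(BJ)/def2-SVP. The migrating carbon has 0.33 e on C9 at the reactant end of the path and 0.31 e on C9 at the transition state. The ring atom that holds it in the reactant has -0.02 e on C8 at the reactant end of the path and 0.01 e on C8 at the transition state. The ring atom that receives it has -0.15 e on C4 at the reactant end of the path and -0.15 e on C4 at the transition state. The bonds to the migrating carbon show C9-C4 with a bond order of 0.52 and C9-C8 with a bond order of 0.51. Within the ring stand C8-C2 with a bond order of 1.26 and C1-C6 with a bond order of 1.43. The same ring has C4-C1 with a bond order of 1.30 and C6-C2 with a bond order of 1.46. C9-C4 has covered 53% of the way to its product bond order, and C9-C8 has covered 46% of the way to its product bond order. The two forming and breaking bonds have made 49% of their change in bond order on average. The blind forecast that the transition state would be central holds: this is a central transition state.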